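The forecaster could see two drawn structures, the list of bonds that change, the level and the medium; it could see no energy, no length and no bond order. The drawn reaction is `[SH-:8].[CH3:5][Br:9]>>[SH:8][CH3:5].[Br-:9]`. An anion made of one sulfur atom and one hydrogen atom meets a methyl group that carries a bromine atom. S8-C5 forms and C5-Br9 breaks, and the formal negative charge stands on sulfur at the start and on bromine at the end. For naming, partner A is `[SH-:8]`, which bears S8, and partner B is `[CH3:5][Br:9]`, which bears C5 and Br9.

The forecaster pictured an attack on the carbon atom from the side opposite the bromine atom, with the three hydrogen atoms expected to flatten on the way through. The forecaster reasoned that a methyl carbon would leave the way open to the incoming anion. It reasoned that bromine should leave readily, since its bond to carbon was thought to be long and weak. The forecaster judged the sulfur anion to be a soft and polarizable nucleophile, and it thought that the medium would leave the anion its reactivity. The forecaster concluded that the barrier should stand among the lower ones for substitutions of this kind. For the geometry the forecaster assumed that the breaking bond would be stretched beyond its usual length. It reasoned that the forming bond should stand further from its final length than that, since it thought that the sulfur-carbon bond would form late relative to the breaking of the weaker bond. The forecaster concluded that the stretching would be spread evenly over both bonds, and it guessed a central transition state.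

The geometry of the optimised saddle point comes before any energy. The three reacting atoms show an angle S8-C5-Br9 of 180° at the transition state, and the structure has a single imaginary frequency of 423i cm-1. The bond to bromine starts with C5-Br9 at 1.97 Å at the reactant end of the path, and the saddle point has C5-Br9 at 2.35 Å at the transition state. On this length, the forecast of 2.45 Å for C5-Br9 was 0.10 Å too long, which counts as a hit. The new bond is found with S8-C5 at 2.64 Å, and it ends with S8-C5 at 1.83 Å at the product end of the path. The blind forecast of 2.50 Å for S8-C5 at the transition state was 0.14 Å too short, which counts as a hit.

How high does this saddle point lie? A convention is needed here: unless something else is named, an energy here is an enthalpy at PBE0-D3(BJ)/def2-TZVP on geometries from B3LYP-D3(BJ)/ma-def2-SVP (with p functions on hydrogen) in a conductor-like polarizable continuum model of acetonitrile, and a barrier is counted from the separated molecules; the geometries were optimised in that medium too. The calculation finds a barrier of 7.6 kcal/mol in enthalpy above the separated molecules at PBE0-D3(BJ)/def2-TZVP//B3LYP-D3(BJ)/ma-def2-SVP (with p functions on hydrogen) in a conductor-like polarizable continuum model of acetonitrile. As to the height, the blind forecast of 13.0 kcal/mol for the barrier in enthalpy above the separated molecules at PBE0-D3(BJ)/def2-TZVP//B3LYP-D3(BJ)/ma-def2-SVP (with p functions on hydrogen) in a conductor-like polarizable continuum model of acetonitrile was 5.4 kcal/mol too high. The whole step comes with a reaction energy of -29.3 kcal/mol in enthalpy between the separate, relaxed molecules of the two sides at PBE0-D3(BJ)/def2-TZVP//B3LYP-D3(BJ)/ma-def2-SVP (with p functions on hydrogen) in a conductor-like polarizable continuum model of acetonitrile.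

What remains is how far the bonds have changed at the saddle point. In what follows, charges are IAO charges and bond orders are Wiberg bond orders in the IAO basis, at B3LYP-D3(BJ)/ma-def2-SVP (with p functions on hydrogen). The computed structure carries an S8-C5 bond order of 0.37 at the transition state and a C5-Br9 bond order of 0.57. On average the two forming and breaking bonds stand at 39% of their change in bond order. Concerning the place of the saddle point on the path, the blind forecast that the transition state would be central does not hold: the saddle point is early.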